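Which bonds have to be made and broken in `C/[N:4]=[N+:3](\C)[N-:5]c1c(F)c(F)c(F)c(F)c1F.C[C:7]#[CH:2]>>C[N:4]1[N:3](C)[N:5](c2c(F)c(F)c(F)c(F)c2F)[CH:2]=[C:7]1C`? Two bonds form, N4-C7 and N5-C2, and nothing in the drawn structures breaks outright. N4-N3 drops to a single bond. C7-C2 drops to a double bond.

What are the two partners? The one on the left is an open chain of three nitrogens, N4, N3 and N5. N4 carries a methyl group and is double-bonded to N3. N3 carries another methyl group and a formal positive charge. N5 carries the formal negative charge and a pentafluorophenyl group, and that aryl ring stays as it is throughout the step. The partner on the right is propyne: C2 is the terminal carbon with its hydrogen, C7 is the inner carbon with its methyl group, and a triple bond joins them.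

How do the partners meet? The two ends of the nitrogen chain take the two alkyne carbons: N4 bonds to C7 and N5 bonds to C2. The central N3 gains no new partner. At the saddle point the reacting atoms N3, N4, N5, C2 and C7 form a ring of five atoms.

And what do you get? You get a five-membered ring, running N4, N3, N5, C2, C7 and back to N4. Each of the three nitrogens now has three single bonds and is neutral as drawn, and the formal charges on N3 and N5 are gone. The one double bond in the ring lies between C2 and C7. Methyl groups stand on N3, N4 and C7, three neighbouring ring atoms, and the pentafluorophenyl group stands on N5, next to C2 with its hydrogen.

How high is the pass on the way to this ring?

No structure was relaxed in a solvent: each number there rests on single points at the gas-phase geometries and is set against the gas phase; energies are electronic, at B3LYP-D3(BJ)/def2-SVP, the barrier counted from the complex of the two partners; 0.5 kcal/mol or less counts as about the same. The calculation gives this ring closure a barrier of 19.5 kcal/mol in the gas phase. With the conductor-like model, acetonitrile raises the barrier by 2.2 kcal/mol; toluene raises it by 1.2 kcal/mol. With SMD, acetonitrile raises the barrier by 2.5 kcal/mol; toluene raises it by 1.1 kcal/mol. Which of the two continuum models is used, the conductor-like one or SMD, moves the barrier by no more than 0.5 kcal/mol for either solvent. The charges are IAO charges. The labelled atoms are the nitrogens N3, N4 and N5 and the carbons C2 and C7 as drawn, and at them N4-C7 and N5-C2 form, N4-N3 drops to a single bond and C7-C2 drops to a double bond. Signs aside, the labelled atoms bear 0.31 e less charge at the transition state than at the reactant end of the path. Take 100 steps computed alike whose labelled atoms bear over 0.10 e less charge, signs aside, at the transition state: acetonitrile in the conductor-like model lowers the barrier in 31 of them, leaves it about the same in 35 and raises it in 34; this step is among the 34 with the higher barrier; in SMD acetonitrile raises this step's barrier.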